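`CO[C:4]1=[C:3](OC(C)C)[CH2:2][S:6](=O)(=O)[CH2:5]1>>CO[C:4]([C:3](OC(C)C)=[CH2:2])=[CH2:5].O=[S:6]=O`

`CO[C:4]1=[C:3](C=O)[CH2:2][S:6](=O)(=O)[CH2:5]1>>CO[C:4]([C:3](C=O)=[CH2:2])=[CH2:5].O=[S:6]=O`

One class holds both reactions shown: taken from left to right as drawn, either one is a cheletropic loss of sulfur dioxide from a 3-sulfolene to a diene.

Both members have the same frame on the left-hand side: a five-membered ring of S6, C2, C3, C4 and C5, with two oxygens on S6, a C3-C4 double bond and a methoxy group on C4. On the right-hand side of each stand two molecules, an open-chain diene and sulfur dioxide, which is S6 with its two oxygens. Gone from the right-hand side are C2-S6 and C5-S6, the two bonds that hold S6 in the ring. C2-C3 rises to a double bond, C4-C5 rises to a double bond, and C3-C4 drops to a single bond, leaving C2 and C5 as the methylene ends of the diene. The one group changed is the group on C3: an isopropoxy group, bound through its oxygen, in the isopropoxy member, and a formyl group, bound through its carbon, in the formyl member. On the left-hand side it sits on C3, an atom whose bonds change, and C3 is next to C2, a carbon bonded to S6; C5, the other carbon bonded to S6, is further off, beyond C4. On the right-hand side it sits on C3 as an inner carbon of the diene, beside the C2 methylene end.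

Lower means more negative or less positive, and a lower member is named only where the two differ by more than 1.0 kcal/mol; the structures of reactants and products were optimised once, at B3LYP-D3(BJ)/def2-SVP, and both levels use them; neither the kind of energy nor the medium changes: each number is an electronic reaction energy in the gas phase; both reaction energies are defined alike: the difference between the separate, relaxed molecules of the two sides, with the left-hand side subtracted.

At M06-2X/def2-TZVP the isopropoxy member shows a reaction energy of 10.2 kcal/mol, the formyl member one of 15.7 kcal/mol: a difference of 5.5 kcal/mol, and the isopropoxy member lies lower.

The isopropoxy member has a reaction energy of 11.2 kcal/mol at ωB97M-V/def2-TZVP, the formyl member one of 16.5 kcal/mol: the isopropoxy member is lower in reaction energy by 5.3 kcal/mol.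

The difference, the formyl member's reaction energy less the isopropoxy member's, is what a formal exchange would cost or give: the formyl member's reaction forwards together with the isopropoxy member's backwards.

The isopropoxy member's reaction energy shifts by +1.0 kcal/mol between M06-2X/def2-TZVP and ωB97M-V/def2-TZVP; the formyl member's shifts by +0.8 kcal/mol; with its sign, the difference is +5.5 kcal/mol before and +5.3 kcal/mol after the change, 0.2 kcal/mol apart.

In this class, where 397 pairs of 293 reactions are counted, signs aside, the median is 0.9 kcal/mol for a reaction energy's shift and 0.2 kcal/mol for a difference's change, and 0.5 kcal/mol bounds the change in eight pairs out of ten; 300 pairs can be ranked at M06-2X/def2-TZVP, and at ωB97M-V/def2-TZVP the ranking is unchanged in 285, reversed in none and lost, as too close, in 15; this pair is part of that count.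

Given a further pair from this class, take the difference as it stands at M06-2X/def2-TZVP and use that value at ωB97M-V/def2-TZVP: eight pairs out of ten stay within 0.5 kcal/mol; the ranking is kept in 285 of 300 ranked pairs; one reaction energy alone shifts by 0.9 kcal/mol in the median, at least double the 0.2 kcal/mol of a difference; the 0.5 kcal/mol reflects how the differences scatter, not how accurate either level is.

For this pair the rule is off by 0.2 kcal/mol, a miss within the 0.5 kcal/mol that covers eight pairs in ten; the ranking is the same both times: the isopropoxy member lies lower at M06-2X/def2-TZVP and at ωB97M-V/def2-TZVP.

How often such an estimate holds was counted on some computed cases of the class; for further cases it may hold less often.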